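Start with what sits on the ring in `CC(C)(C)[C@@H:5]1[CH:6]=[CH:1][CH2:11][CH:10]=[CH:8]1>>CC(C)(C)[c:5]1[cH:6][cH:1][cH:11][cH:10][cH:8]1.[H][H]`: a tert-butyl group stands on the ring carbon C5, which also bears H5, while C11 is the ring's methylene carbon, bearing H11 and one further hydrogen. The step drawn here, read from left to right, is a loss of dihydrogen from a cyclohexa-1,4-diene to an arene.

The left-hand molecule is a six-membered carbon ring with that one substituent. C5 is bonded to C6 and C8, and C11 is bonded to C1 and C10, which puts two ring atoms between C5 and C11 on either way round the ring. The double bonds as drawn are C6-C1 and C10-C8, and each has one end on a neighbour of C5 and the other end on a neighbour of C11. C6, C1, C10 and C8 carry one hydrogen each. The tert-butyl group is attached to C5 through a single carbon, and its three methyl groups lie outside the reacting atoms.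

Two bonds to hydrogen break, H5-C5 and C11-H11, and one bond forms, H5-H11, joining one hydrogen from each of the two ring carbons into the second product. All six ring bonds change order. C5-C6, C5-C8, C1-C11 and C11-C10 are single as drawn and gain double-bond character, while C6-C1 and C10-C8 are double as drawn and give up double-bond character. What is new on the right is a benzene ring in which C5 bears the tert-butyl group and C11 bears one hydrogen, with dihydrogen beside it.

Counted from the reactant at its lowest located minimum: electronic energies, gas phase, geometries from B3LYP-D3(BJ)/def2-SVP throughout. At B3LYP/def2-SVP this step's barrier is 47.0 kcal/mol, at B3LYP-D3(BJ)/def2-SVP 45.2 kcal/mol: a move by -1.8 kcal/mol. The 73 steps of its class computed alike show -2.3 kcal/mol in the median for that change, eight of ten between -2.5 kcal/mol and -1.8 kcal/mol: this step lies at the upper edge of that span. What to allow for on a next step of this class computed alike: 0.5 kcal/mol around the barrier at B3LYP/def2-SVP with the class's median added, as in eight of ten or more of these steps. On this step itself 47.0 kcal/mol with the median added gives 44.7 kcal/mol, 0.5 kcal/mol from the 45.2 kcal/mol at B3LYP-D3(BJ)/def2-SVP: within that allowance; taken as it is, the barrier at B3LYP/def2-SVP misses that at B3LYP-D3(BJ)/def2-SVP by 1.8 kcal/mol; this step is itself among the 73 steps counted.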